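What can be read off before any number is wanted? The two reactants are `C[B:3](c1ccc([N+](=O)[O-])cc1)[CH2:6][C:4]#[N:9]` and `C[B:3](c1ccncc1)[CH2:6][C:4]#[N:9]`. In each, boron B3 bears a methyl group, an aryl ring and a cyanomethyl arm, and that arm runs from B3 through the methylene carbon C6 and the nitrile carbon C4 to the nitrogen N9. The reaction is drawn as `C[B:3](c1ccc([N+](=O)[O-])cc1)[CH2:6][C:4]#[N:9]>>C[B:3](c1ccc([N+](=O)[O-])cc1)[N:9]=[C:4]=[CH2:6]` and, for the second member, as `C[B:3](c1ccncc1)[CH2:6][C:4]#[N:9]>>C[B:3](c1ccncc1)[N:9]=[C:4]=[CH2:6]`. Boron moves from C6 to N9: B3-N9 forms, B3-C6 breaks, C6-C4 rises to a double bond and C4-N9 drops to a double bond.

What differs between the two? Only the ring on B3: 4-nitrophenyl in one member, 4-pyridyl in the other. The ring is bonded directly to B3, an atom that gains one bond and loses another, and the nitro group and the ring nitrogen each stand at the position para to boron.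

What should that ring do to the barrier? The forecaster reasoned that the barrier would hang on the Lewis acidity of B3 toward N9. It expected both rings to make B3 a stronger acceptor than an ordinary aryl group would. The forecaster judged the 4-nitrophenyl group to be the stronger withdrawer of the two. It expected that group to make B3 more electrophilic and to strengthen the incipient B3-N9 bond at the transition state. It thought that a para substituent would reach boron only partially. The forecaster therefore expected the 4-nitrophenyl member to have the lower barrier, and it guessed a figure for the gap.

Unless the sentence names something else, read every energy as electronic energy at ωB97M-V/def2-TZVP on geometries from B3LYP-D3(BJ)/def2-SVP in the gas phase and every barrier as measured from the reactant at its lowest located minimum. The blind forecast that the 4-nitrophenyl member would have the lower barrier holds: the barrier in electronic energy above the reactant at its lowest located minimum at ωB97M-V/def2-TZVP//B3LYP-D3(BJ)/def2-SVP in the gas phase for the 4-pyridyl member, 26.5 kcal/mol, is higher than that for the 4-nitrophenyl member, 25.0 kcal/mol. On the size of the separation, the blind forecast of 1.2 kcal/mol for the gap by which the 4-nitrophenyl member would lie below the other, both barriers taken in electronic energy above the reactant at its lowest located minimum at ωB97M-V/def2-TZVP//B3LYP-D3(BJ)/def2-SVP in the gas phase, came out 0.3 kcal/mol too small, which counts as a hit. What is the separation itself, read from one member to the other? The barrier in electronic energy above the reactant at its lowest located minimum at ωB97M-V/def2-TZVP//B3LYP-D3(BJ)/def2-SVP in the gas phase of the 4-pyridyl member lies 1.5 kcal/mol above that of the 4-nitrophenyl member.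

What has to be known next is what the two saddle points look like. The ring stands on B3, and two of the bonds that change meet there. Ask of B3-N9, then of B3-C6, how long each is and how far each has come. By bond order is meant the Wiberg bond order in the IAO basis, at B3LYP-D3(BJ)/def2-SVP. Side by side, the two members are about the same in the B3-N9 distance, the B3-C6 distance, the mean share of their change in bond order that the two forming and breaking bonds have made and the synchronicity, all at the transition state. And the position of the saddle point along the path? The transition state is central in both members.

Where does the step end, once N9 is bound to B3 and C6 stands as a terminal methylene group? The reaction energy in electronic energy between the reactant and the product, each at its lowest located minimum at ωB97M-V/def2-TZVP//B3LYP-D3(BJ)/def2-SVP in the gas phase for the 4-pyridyl member, -0.2 kcal/mol, is higher than that for the 4-nitrophenyl member, -1.8 kcal/mol. One doubt remains, on the energies themselves: what do the barriers look like with the method that supplied the geometries? The barrier in electronic energy above the reactant at its lowest located minimum at B3LYP-D3(BJ)/def2-SVP in the gas phase for the 4-pyridyl member, 26.6 kcal/mol, is higher than that for the 4-nitrophenyl member, 25.4 kcal/mol.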